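`CC(C)/[CH:5]=[N+:2](\C)[CH2-:8].C[C:7]#[CH:9]`

The bonds to make are C5-C7 and C8-C9, and the drawn reaction puts them in view: `CC(C)/[CH:5]=[N+:2](\C)[CH2-:8].C[C:7]#[CH:9]>>CC(C)[C@@H:5]1[N:2](C)[CH2:8][CH:9]=[C:7]1C`. As drawn, from left to right, this step is a 1,3-dipolar cycloaddition of an azomethine ylide to an alkyne.

On the left stand two molecules. The ylide is a three-atom chain, C5, N2 and C8, with a methyl group on N2. As drawn, N2 carries the plus charge and has a double bond to C5, while C8 is a methylene end carrying the minus charge. C5 bears one hydrogen and an isopropyl group. The alkyne is propyne: C7 bears a methyl group, C9 is the terminal carbon with one hydrogen, and a triple bond joins them. On the right stands one molecule, a neutral five-membered ring of C5, N2, C8, C9 and C7. It has two new bonds: C5-C7 joins the isopropyl-bearing carbon to the methyl-bearing alkyne carbon, and C8-C9 joins the methylene end to the terminal alkyne carbon. No link between two atoms is drawn as breaking. C5-N2 drops to a single bond, and N2 is an amine nitrogen with no formal charge. C7-C9, triple in the alkyne, is a double bond in the product. C5 is a stereocentre in the product, drawn as one mirror form.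

In this class two molecules become one; both reaction energies are differences between the separate, relaxed molecules of the two sides, product side less reactant side; geometries, harmonic frequencies and energies are all computed at B3LYP-D3(BJ)/def2-SVP in the gas phase; each species counts as an ideal gas at 1 atm, 298.15 K. This step's reaction energy is -89.1 kcal/mol in electronic energy and -70.7 kcal/mol in free energy: a correction of +18.4 kcal/mol. By itself the entropy term is +14.4 kcal/mol: of two molecules' translation and rotation only one molecule's is left in the product; beside the entropy term stands +4.0 kcal/mol of zero-point energy and thermal enthalpy. Taking every class together, over 22,021 computed steps in which two molecules become one, none larger than 28 non-hydrogen atoms, the middle one of the corrections is +18.1 kcal/mol; four in five stay between +16.1 kcal/mol and +19.7 kcal/mol; for a step whose class is not counted, that gives: electronic reaction energy plus 18.1 kcal/mol, margin 2.0 kcal/mol. That count is mostly of cycloadditions, though, and a whole class of any kind can lie outside its margin, often at about 15 kcal/mol. Counting this class alone, 482 steps give a median correction of +17.9 kcal/mol, four in five between +16.3 kcal/mol and +19.5 kcal/mol; this step's own correction lies inside that range. On a further step of the class the estimate of the reaction energy in free energy is its electronic reaction energy plus 17.9 kcal/mol, give or take 1.6 kcal/mol, that range's farthest reach from its median; the margins told here describe the correction's spread, not the reaction energy's accuracy. For this step the coarser estimate is -71.0 kcal/mol, the computed value -70.7 kcal/mol: 0.3 kcal/mol away, inside the coarser rule's margin of 2.0 kcal/mol. By the class's rule the estimate is -89.1 kcal/mol plus 17.9 kcal/mol, or -71.2 kcal/mol: a gap of 0.5 kcal/mol to the computed -70.7 kcal/mol, inside that rule's margin of 1.6 kcal/mol; of the two the rule by the count of molecules lands nearer.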